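Bromine on one ketene carbon, ring oxygen on one alkene carbon: those are the groups at the reacting atoms in `O=[C:2]=[CH:6]Br.C1C[CH:8]=[CH:7]O1>>O=[C:2]1[C@H:6](Br)[C@H:8]2CCO[C@@H:7]12`. The step drawn here, read from left to right, is a [2+2] cycloaddition of a ketene with an alkene to a cyclobutanone. The ketene is `O=[C:2]=[CH:6]Br`: an oxygen double-bonded to C2, C2 double-bonded to C6, and C6 carrying the bromine and one hydrogen. C2 has no hydrogen and no other substituent. The alkene is `[CH:8]1=[CH:7]OCC1`, a five-membered ring of four carbons and one oxygen. Its one double bond lies between C7 and C8. C7 carries one hydrogen and is bonded to the ring oxygen. C8 carries one hydrogen and is bonded to a ring methylene; a second methylene links that one to the oxygen.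

Two bonds form. C6-C8 forms between the ketene carbon with the bromine and the alkene carbon with the methylene. C2-C7 forms between the ketene carbon with the oxygen and the alkene carbon with the ring oxygen. C6-C2 drops to a single bond, and C7-C8 drops to a single bond. Nothing leaves: every atom of both molecules stands in the one product.

The product `O=[C:2]1[C@H:6](Br)[C@H:8]2CCO[C@@H:7]12` has a new four-membered ring, a cyclobutanone, fused to the five-membered ring of the cyclic ether. Their shared bond is C7-C8. C2 is now a ketone carbon bonded to C6 and C7. C6 bears the bromine, C7 the ring oxygen, C8 the ring methylene, and each of the three keeps its one hydrogen. Both heteroatoms on the ring thus stand on carbons next to the ketone carbon. The drawing marks C6, C7 and C8 as stereocentres.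

Counted from the separated molecules; in this class two molecules meet at the saddle point; all at B3LYP-D3(BJ)/def2-SVP, geometries and harmonic frequencies too, as ideal gases at 298.15 K and 1 atm each. A Gibbs free energy of activation adds to the electronic barrier the changes in zero-point energy, thermal enthalpy and, times minus the temperature, entropy. The barrier goes from 18.2 kcal/mol in electronic energy to 32.4 kcal/mol in free energy: by +14.2 kcal/mol. By itself the entropy term is +13.8 kcal/mol: two molecules that moved freely are one unit at the saddle point, and that motion is now vibration. 86 reactions of the class are counted: their median correction is +14.1 kcal/mol, and four of five run from +12.9 kcal/mol to +14.9 kcal/mol; here it lies inside that range. Among these reactions a correction of +14.1 kcal/mol brought the electronic barrier to the one in free energy, within a margin of 1.2 kcal/mol, in at least four cases in five. Here: 32.3 kcal/mol by the sum, 32.4 kcal/mol by the calculation: 0.1 kcal/mol apart, inside the margin.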